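`[CH:7]#[N+:8][O-:2].CO[C:4]1=[CH:9]CCCC1>>CO[C@:4]12CCCC[C@H:9]1[CH:7]=[N:8][O:2]2`

`[CH:7]#[N+:8][O-:2].CC(=O)O[C:4]1=[CH:9]CCCC1>>CC(=O)O[C@@:4]12CCCC[C@@H:9]1[CH:7]=[N:8][O:2]2`

Read from left to right, both reactions drawn here are of one class: each is a 1,3-dipolar cycloaddition of a nitrile oxide to an alkene.

The same partner comes to the alkene in both the methoxy member and the acetoxy member: the nitrile oxide, a chain of C7, N8 and O2, with one hydrogen on C7, a triple bond between C7 and N8, a formal plus charge on N8 and a formal minus charge on O2. The alkene in each member is a cyclohexene, a six-membered carbon ring with its double bond between C4 and C9. C9 carries one hydrogen, and the other four ring carbons are methylene groups.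

In both members two bonds form, C7-C9 and O2-C4. C9-C4 drops to a single bond, C7-N8 becomes a double bond, and no bond breaks as drawn.

The one group that is changed sits directly on C4, an atom that gains a bond: a methoxy group in the methoxy member, an acetoxy group in the acetoxy member, each joined to C4 through an oxygen.

Each product has two fused rings: a new five-membered ring of C4, O2, N8, C7 and C9, sharing C4-C9 with the six-membered carbon ring.

All barriers here are electronic energies from one level, B3LYP-D3(BJ)/def2-SVP; the two barriers have the same kind of zero: the separated molecules; both media use one set of geometries, optimised in the gas phase; at 1.0 kcal/mol or less a gap counts as too close to call.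

The methoxy member comes to a barrier of 10.9 kcal/mol in the gas phase, the acetoxy member to one of 11.4 kcal/mol; at 0.5 kcal/mol apart the two are too close to call.

In a conductor-like polarizable continuum model of toluene the barrier is 11.5 kcal/mol for the methoxy member and 12.7 kcal/mol for the acetoxy member: the two lie 1.2 kcal/mol apart, and the methoxy member has the lower barrier.

With the change of medium the methoxy member's barrier moves by +0.6 kcal/mol and the acetoxy member's by +1.3 kcal/mol; taken as the acetoxy member's barrier less the methoxy member's, the gap is +0.5 kcal/mol in the gas phase and +1.2 kcal/mol in the conductor-like model of toluene, a move of 0.7 kcal/mol.

Across 781 counted pairs of 884 reactions in this class, a barrier's move has a median size of 0.9 kcal/mol, a gap's move one of 0.2 kcal/mol, and eight of ten gaps move by no more than 0.4 kcal/mol; among the 445 pairs with a called gap in the gas phase the order is the same in the conductor-like model of toluene for 420, the other way round for none and too close to call for 25; the count takes in this pair too.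

Turning to a further pair of the class, the gap in the conductor-like model of toluene is usually found within 0.4 kcal/mol of the gap in the gas phase; the barriers themselves move at least twice as far: 0.9 kcal/mol in the median against 0.2 kcal/mol; these numbers are on the change of medium alone, not on how true the continuum model is.

This pair's gap moves by 0.7 kcal/mol, beyond the allowance of 0.4 kcal/mol; in the gas phase the two are too close to call; in the conductor-like model of toluene the methoxy member has the lower barrier.

How often such an estimate holds was counted on some computed cases of the class; for further cases it may hold less often.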